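Two molecules stand on the left of the arrow. In `C=C/[CH:6]=[N+:4](/C)[O-:9]`, C6 carries one hydrogen and a vinyl group and is double-bonded to N4. N4 bears a methyl group and the positive formal charge; O9, bonded to N4, bears the negative one. In `CC(=O)N(C)C[C:3]#[CH:1]`, C1 is the end of the triple bond and carries one hydrogen. C3, the inner alkyne carbon, carries a methylene group, and that methylene leads to an amide nitrogen with a methyl and an acetyl group on it. The amide nitrogen stands one carbon away from the alkyne.

The step as drawn is `C=C/[CH:6]=[N+:4](/C)[O-:9].CC(=O)N(C)C[C:3]#[CH:1]>>C=C[C@@H:6]1[N:4](C)[O:9][C:3](CN(C)C(C)=O)=[CH:1]1`. Two bonds form, C6-C1 and O9-C3, and C6-N4 drops to a single bond. In the product, C6, N4, O9, C3 and C1 make up a ring of five atoms, with a double bond between C1 and C3 and the vinyl group on C6. As drawn, from left to right, this step is a 1,3-dipolar cycloaddition of a nitrone to an alkyne.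

How high does the path climb between these two ends? A number needs a convention: unless the sentence names something else, read every energy as electronic energy at ωB97M-V/def2-TZVP on geometries from B3LYP-D3(BJ)/def2-SVP in the gas phase and every barrier as measured from the separated molecules. For this step the calculation finds a barrier of 11.6 kcal/mol at ωB97M-V/def2-TZVP//B3LYP-D3(BJ)/def2-SVP in the gas phase, in electronic energy, above the separated molecules.

From where is that climb counted? The separated molecules are one starting point. From a second one, the same saddle point carries a barrier of 19.2 kcal/mol at ωB97M-V/def2-TZVP//B3LYP-D3(BJ)/def2-SVP in the gas phase, in electronic energy, above the complex of the two partners.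

How wide is the gap between the two starting points on the level that supplied the geometries? Counted from the complex of the two partners the barrier in electronic energy at B3LYP-D3(BJ)/def2-SVP in the gas phase is 10.4 kcal/mol higher than counted from the separated molecules. Keep basis-set superposition in mind: with a double-zeta basis, partners that sit close use each other's basis functions, so the complex and the saddle point both come out a few kcal/mol too low relative to the separated molecules.

What becomes of the barrier from the separated molecules when the structures stay as they are and only the level of theory changes? Five levels can be set side by side. Level after level on the same structures (the saddle point and the minima on both sides, from B3LYP-D3(BJ)/def2-SVP), the barrier in electronic energy above the separated molecules in the gas phase reads 8.1 kcal/mol at B3LYP-D3(BJ)/def2-SVP, 11.8 kcal/mol at M06-2X/6-311+G(d,p), 6.5 kcal/mol at PBE0-D3(BJ)/def2-SVP, 14.9 kcal/mol at ωB97X-D/def2-TZVP and 11.6 kcal/mol at ωB97M-V/def2-TZVP.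

How far does each of three of these levels move the barrier away from the level of the geometries? Shift by shift, from B3LYP-D3(BJ)/def2-SVP to M06-2X/6-311+G(d,p)//B3LYP-D3(BJ)/def2-SVP the barrier, counted from the separated molecules, rises by 3.7 kcal/mol; both barriers are in electronic energy in the gas phase. Next, from B3LYP-D3(BJ)/def2-SVP to PBE0-D3(BJ)/def2-SVP//B3LYP-D3(BJ)/def2-SVP the barrier, counted from the separated molecules, falls by 1.6 kcal/mol; both barriers are in electronic energy in the gas phase. Then, from B3LYP-D3(BJ)/def2-SVP to ωB97X-D/def2-TZVP//B3LYP-D3(BJ)/def2-SVP the barrier, counted from the separated molecules, rises by 6.8 kcal/mol; both barriers are in electronic energy in the gas phase.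

Where does the step lead, once the ring has closed? The step has a reaction energy of -34.9 kcal/mol at B3LYP-D3(BJ)/def2-SVP in the gas phase, in electronic energy, between the minima at the two ends of the path. The path has a reaction energy of -41.1 kcal/mol at ωB97M-V/def2-TZVP//B3LYP-D3(BJ)/def2-SVP in the gas phase, in electronic energy, between the minima at the two ends of the path.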